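`c1(cc(c2c(n(nc2)C)n1)OC[C@H]1[CH2:7][N:3]([CH2:5]CC1)[C:6](=[O:2])[c:4]1nncc[cH:1]1)-c1cc(c(OC)nc1)NS(=O)(C)=O`

On C6 sit the carbonyl oxygen O2 and a pyridazine ring, attached through C4, while N3 carries the piperidine methylenes C5 and C7. Here is the whole molecule, with C6-N3 as the moving part: `c1(cc(c2c(n(nc2)C)n1)OC[C@H]1[CH2:7][N:3]([CH2:5]CC1)[C:6](=[O:2])[c:4]1nncc[cH:1]1)-c1cc(c(OC)nc1)NS(=O)(C)=O` No bond forms or breaks: this is a rotation around the carbon-nitrogen bond in a tertiary amide. C7 and C5 trade places: C7 is on the side of O2 before the turn, C5 after the turn. A neural network potential named OrbMol v2 produced both geometries and energies.

The forecaster had the drawing, the kind of step and a note on the starting form, and no number. It read C6-N3 as an ordinary tertiary amide link whose partial double bond had to break, which took away the donation of the nitrogen lone pair into the carbonyl. The pyridazine, already twisted out of the amide plane by crowding against the piperidine methylenes, offered little competing conjugation, yet its electron-poor ring made the carbonyl demand more from nitrogen and pushed the estimate up a little from that of a simple benzoyl amide. Against that, the isolated molecule in the gas phase had nothing around it to stabilise its polar ground state, and the aryl group and ring methylenes stopped clashing as the nitrogen turned and pyramidalised, and both points pulled the estimate down. The end forms differed only in which methylene, C7 or C5, faced oxygen, and the branch beyond C7 sat remote from the amide, so the forecaster placed the end a touch above the start, which had been chosen as the minimum. At the saddle point it pictured C6-N3 losing its double-bond character and stretching well past its starting length.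

Now the calculation, geometry first. OrbMol v2 was fitted to ωB97M-V in def2-TZVPD. C6-N3 measures 1.44 Å at the transition state, against 1.36 Å before the turn and 1.36 Å after the turn. The forecast of 1.44 Å for the axis at the transition state met the computed value. At the saddle point the total of the bond angles around N3 comes to about 330°; it is 358° before the turn and 358° after the turn. The torsion O2-C6-N3-C5 reads 58° at the transition state, against about 170° before the turn and about -15° after the turn. The dihedral angle O2-C6-N3-C7 is about 10° before the turn, -63° in the transition structure and about 180° after the turn. At the saddle point both groups on N3 lean toward O2, one on each face of the carbonyl plane. C6-O2 moves from 1.22 Å through 1.20 Å in the transition structure to 1.22 Å. C6-C4 comes to 1.51 Å in the transition structure, against 1.52 Å before the turn and 1.51 Å after the turn. C6-C4 turns as well on the way. Before the turn the tilt about C6-C4, counted from flat, is about 30°, at the saddle point about 80°, after the turn about 65°.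

Then the energies. Energies are gas-phase electronic energy, measured from the starting minimum. The computation returns a 16.4 kcal/mol barrier and a barrier of 13.1 kcal/mol for the way back. The path was traced from one starting conformer. On the barrier the forecaster offered 15.0 kcal/mol, which is 1.4 kcal/mol too low. Just one of the two ways over the top was calculated. The step ends 3.3 kcal/mol above its start. The forecast of 0.3 kcal/mol for end minus start lay 3.0 kcal/mol too low.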